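For the step `C[S@@:4](=[O:1])[C:6](C)(C)[CH2:8]C(F)(F)F>>C[S:4][OH:1].C[C:6](C)=[CH:8]C(F)(F)F`, how high is the barrier at each of four levels of theory, and by how much does each level differ from the level of the geometry?

S4 carries a methyl group and the oxygen O1, which is drawn with a double bond to sulfur, and S4 is joined to C6. C6 bears two methyl groups besides S4 and C8, so it has no hydrogen of its own. Next to it stands C8, which bears the trifluoromethyl group and two hydrogens, one of them H8. On the right side of the arrow, sulfur keeps its methyl group and its oxygen, and O1 now bears the former H8. The second product, `C[C:6](C)=[CH:8]C(F)(F)F`, holds the carbon skeleton, with both methyl groups still on C6 and the trifluoromethyl group still on C8.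

Three drawn bonds therefore change: H8-O1 forms, H8-C8 breaks and C6-S4 breaks. C8-C6 rises to a double bond, and S4-O1 drops to a single bond.

The step drawn here, read from left to right, is a sulfoxide syn elimination.

The saddle point of this step and the minima on both sides were optimised at B3LYP-D3(BJ)/def2-SVP. Every other level is a single point on those geometries. How high does the saddle point lie at the level of its own geometry, and what does each single point give for the same structure?

Energies are given in electronic energy at B3LYP-D3(BJ)/def2-SVP in the gas phase and a barrier is counted from the reactant at its lowest located minimum, unless something else is named. For the level of the geometry, the step has a barrier that comes to 19.1 kcal/mol above the reactant at its lowest located minimum, in electronic energy at B3LYP-D3(BJ)/def2-SVP in the gas phase. The single point with the other basis set gives a barrier that comes to 23.0 kcal/mol above the reactant at its lowest located minimum, in electronic energy at B3LYP-D3(BJ)/6-31G(d)//B3LYP-D3(BJ)/def2-SVP in the gas phase. Turning to the next name on the list of levels, the step has a barrier that comes to 25.0 kcal/mol above the reactant at its lowest located minimum, in electronic energy at M06-2X/6-311+G(d,p)//B3LYP-D3(BJ)/def2-SVP in the gas phase. The remaining single point gives a barrier that comes to 27.7 kcal/mol above the reactant at its lowest located minimum, in electronic energy at PBE0-D3(BJ)/def2-TZVP//B3LYP-D3(BJ)/def2-SVP in the gas phase.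

Now the two sides of the step. What energy lies between the reactant and the pair of products at each level? The level of the geometry gives a reaction energy that comes to 13.0 kcal/mol between the separate, relaxed molecules of the two sides, in electronic energy at B3LYP-D3(BJ)/def2-SVP in the gas phase. With the other basis set, the step has a reaction energy that comes to 16.1 kcal/mol between the separate, relaxed molecules of the two sides, in electronic energy at B3LYP-D3(BJ)/6-31G(d)//B3LYP-D3(BJ)/def2-SVP in the gas phase. The next single point gives a reaction energy that comes to 10.5 kcal/mol between the separate, relaxed molecules of the two sides, in electronic energy at M06-2X/6-311+G(d,p)//B3LYP-D3(BJ)/def2-SVP in the gas phase. The remaining one gives a reaction energy that comes to 21.5 kcal/mol between the separate, relaxed molecules of the two sides, in electronic energy at PBE0-D3(BJ)/def2-TZVP//B3LYP-D3(BJ)/def2-SVP in the gas phase.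

How far does each single point stand from the barrier at the level of the geometry? Take the change of basis set to begin with: in electronic energy in the gas phase, the change from B3LYP-D3(BJ)/def2-SVP to B3LYP-D3(BJ)/6-31G(d)//B3LYP-D3(BJ)/def2-SVP raises the barrier, counted from the reactant at its lowest located minimum, by 3.9 kcal/mol. For the second single point, in electronic energy in the gas phase, the change from B3LYP-D3(BJ)/def2-SVP to M06-2X/6-311+G(d,p)//B3LYP-D3(BJ)/def2-SVP raises the barrier, counted from the reactant at its lowest located minimum, by 5.9 kcal/mol. For the third, in electronic energy in the gas phase, the change from B3LYP-D3(BJ)/def2-SVP to PBE0-D3(BJ)/def2-TZVP//B3LYP-D3(BJ)/def2-SVP raises the barrier, counted from the reactant at its lowest located minimum, by 8.6 kcal/mol. Outside that comparison, ωB97M-V/def2-TZVP, which benchmarks usually find more accurate, gives this step a barrier of 31.0 kcal/mol and a reaction energy of +18.1 kcal/mol on the same geometries.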